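`C=CC[N+:2](=[CH2:3])[O-:8].COC[CH:9]=[CH2:4]>>C=CC[N:2]1[CH2:3][CH2:4][C@H:9](COC)[O:8]1`

`C=CC[N+:2](=[CH2:3])[O-:8].C1CC1[CH:9]=[CH2:4]>>C=CC[N:2]1[CH2:3][CH2:4][C@@H:9](C2CC2)[O:8]1`

The two reactions shown share their class: either one, taken from left to right as drawn, is a 1,3-dipolar cycloaddition of a nitrone to an alkene.

The methoxymethyl member and the cyclopropyl member start from the same nitrone, in which N2 carries an allyl group, is doubly bonded to the methylene carbon C3 and singly bonded to O8, and bears a formal positive charge, with the formal negative charge on O8. Its partner on the left-hand side is in each case a terminal alkene, with C4 as the unsubstituted methylene end and C9 as the carbon that carries a substituent. The right-hand side of each reaction is one molecule, built on a saturated five-membered ring of the atoms N2, C3, C4, C9 and O8, with neither formal charge remaining. That side has two bonds that the left-hand side lacks: C3-C4 forms, and O8-C9 forms. N2-C3 drops to a single bond, and C4-C9 drops to a single bond. The one group that is changed stands on C9. In the methoxymethyl member it is a methylene carbon bearing a methoxy oxygen, which places the ether oxygen one carbon away from C9; in the cyclopropyl member it is a three-membered carbon ring, joined to C9 through one of its ring carbons. On the left-hand side C9 is the substituted alkene carbon; on the right-hand side it is the ring carbon bonded to O8 and C4, and on both sides the group sits directly on an atom whose bonds change.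

The four reaction energies are computed at B3LYP-D3(BJ)/def2-SVP for the gas phase; the same structures, optimised at B3LYP-D3(BJ)/def2-SVP, are used for both kinds of energy, and the harmonic frequencies come from that level; right-hand side less left-hand side, taken between the separate, relaxed molecules of the two sides: that is either member's reaction energy; reaction energies are ranked with their signs, the more negative being the lower, and not ranked at 1.0 kcal/mol or less apart; the zero-point-corrected energy of a molecule is its electronic energy together with what its harmonic vibrations hold at absolute zero.

Taken in electronic energy, the reaction energy is -35.6 kcal/mol in the methoxymethyl member's case and -31.9 kcal/mol in the cyclopropyl member's; the two differ by 3.7 kcal/mol, with the methoxymethyl member the lower.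

For the reaction energy in the zero-point-corrected energy the calculation returns -30.9 kcal/mol for the methoxymethyl member and -27.6 kcal/mol for the cyclopropyl member: a difference of 3.3 kcal/mol, and the methoxymethyl member lies lower.

Run the cyclopropyl member's reaction forwards and the methoxymethyl member's backwards, on paper: the energy of that exchange is the cyclopropyl member's reaction energy less the methoxymethyl member's.

From electronic energy to the zero-point-corrected energy, +4.7 kcal/mol is the shift of the methoxymethyl member's reaction energy and +4.3 kcal/mol that of the cyclopropyl member's; that takes the difference from +3.7 kcal/mol to +3.3 kcal/mol: a change of 0.4 kcal/mol.

In this class, where 542 pairs of 654 reactions are counted, the median shift of a reaction energy is 4.2 kcal/mol in size, the median change of a difference 0.3 kcal/mol; eight in ten differences change by 0.5 kcal/mol or less; a lower member can be named in electronic energy in 389 pairs: in the zero-point-corrected energy the same member is lower in 383, the other in none, and the call is too close in 6; this pair is one of the pairs counted for the class.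

On a further pair from this class, the difference in the zero-point-corrected energy can be put equal to the one in electronic energy, a rule that is off by 0.5 kcal/mol or less eight times out of ten; in 383 of the 389 ranked pairs the lower member stays the same; a difference changes by 0.3 kcal/mol in the median, a reaction energy on its own shifts by 4.2 kcal/mol: at least twice as much; what is measured is the change of the kind of energy, not the error of the harmonic treatment.

For this pair the rule is off by 0.4 kcal/mol, a miss within the 0.5 kcal/mol that covers eight pairs in ten; and the methoxymethyl member keeps the lower reaction energy from electronic energy to the zero-point-corrected energy.

How often such an estimate holds was counted on some computed cases of the class; for further cases it may hold less often.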